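On first seeing the structures, the forecaster thought of a swap of two single bonds around four atoms. The reaction is `[H]/N=[C:2](\C)[O:7][CH:5](N)[CH:9]=C>>[H]/N=[C:2](\C)[C@@H:5](N)[O:7][CH:9]=C`. Anyone can read the bookkeeping off the drawing. In the reactant `[H]/N=[C:2](\C)[O:7][CH:5](N)[CH:9]=C`, O7 links C2 and C5, and C5 carries an amino group and the vinyl carbon C9. In the product `[H]/N=[C:2](\C)[C@@H:5](N)[O:7][CH:9]=C`, C5 is bonded to C2 and to O7, and O7 is bonded to C9. Four bonds change between the two drawings: C5-C2 forms, C9-O7 forms, C5-C9 breaks and C2-O7 breaks. The four reacting atoms make a ring of four at the transition state.

The forecaster reasoned that such a four-atom exchange would be electronically awkward, with two bonds partly broken and two partly made at once. It reasoned that the electrons would have no wider cyclic array over which they could spread. The forecaster argued that the amino group on C5 should help, since C5 would turn positive when its bond to C9 loosens and the nitrogen lone pair could feed into it. The forecaster thought that the imine nitrogen could take up negative character when the C2-O7 bond lengthens. It reasoned that these polar effects would ease the climb but could not remove the poor overlap of the four-atom arrangement. The forecaster assumed that breaking and making would be balanced, so the transition state should be central. It expected both breaking bonds to be stretched but not gone, and it expected C5-C9 to be the slightly longer of the two.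

Now the saddle point as the calculation has it. The geometry shows lengths of 2.36 Å for C5-C2 and 3.09 Å for C9-O7 and 3.23 Å for C5-C9 and 1.44 Å for C2-O7 at the transition state. To put bond orders beside these lengths one convention is needed: the charges are IAO charges and the bond orders are of Wiberg's kind, in the IAO basis, at B3LYP-D3(BJ)/def2-SVP on the data set's geometries. The calculation gives a C5-C9 bond order of 0.02 at the transition state and a C2-O7 bond order of 0.85. For the two bonds to be made, the bond order of C5-C2 at the transition state, 0.00, and that of C9-O7, 0.00, are about the same. On how far each breaking bond has come: C5-C9 has made 98% of its change in bond order at the transition state, and C2-O7 has made 19% of its change in bond order. For the set of four, on average the four forming and breaking bonds stand at 29% of their change in bond order, and the calculation gives a synchronicity of 0.21 at the transition state. The charges at the two carbon atoms of the broken link are 0.33 e on C5 at the transition state and -0.58 e on C9.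

Next comes the question of how high this arrangement stands. A word on the energies: unless something else is named, an energy here is an electronic energy at B3LYP-D3/TZVP in the gas phase, and a barrier is counted from the reactant as the data set optimised it on its own. The energies are the RGD1 data set's own, at B3LYP-D3/TZVP; the set assigned the saddle point to this reaction with a trained classifier and reports no path followed from it at a DFT level; bond orders and charges are ours, at B3LYP-D3(BJ)/def2-SVP on the data set's geometries. The calculation gives a barrier of 97.5 kcal/mol in electronic energy at B3LYP-D3/TZVP in the gas phase (above the reactant as the data set optimised it on its own). Between the two sides it gives an 18.2 kcal/mol reaction energy in electronic energy at B3LYP-D3/TZVP in the gas phase (between the molecules of the two sides, each as the data set optimised it on its own). For the way back it gives a 79.3 kcal/mol reverse barrier in electronic energy at B3LYP-D3/TZVP in the gas phase (above the product as the data set optimised it on its own).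

That leaves the verdicts, item by item. On the height: the blind forecast of 52.0 kcal/mol for the barrier in electronic energy at B3LYP-D3/TZVP in the gas phase (above the reactant as the data set optimised it on its own) was 45.5 kcal/mol too low. On the carbon-carbon bond that breaks: the blind forecast of 2.05 Å for C5-C9 at the transition state was 1.18 Å too short. On the carbon-oxygen bond that breaks: the forecast of 1.95 Å for C2-O7 was 0.51 Å too long. On the look of the saddle point: the blind forecast that the transition state would be central does not hold: the transition state is early.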